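The forecaster had the drawn structures and the bonds that change in front of it, and it had no number from the calculation: no energy, no length, no bond order. The drawing it worked from is `COC(=O)[C:4]1=[CH:10][C@@H:11]2[C:5](=O)[O:2][C@H:6]1[C:3](C(F)F)=[CH:7]2>>COC(=O)[c:4]1[cH:10][cH:11][cH:7][c:3](C(F)F)[cH:6]1.O=[C:5]=[O:2]`.

The step drawn here, read from left to right, is a retro-Diels-Alder loss of carbon dioxide from the bicyclic adduct of a 2-pyrone and an alkyne.

Read the left side first. Six carbons, C4, C10, C11, C7, C3 and C6, make up a ring. A two-atom bridge joins C11 to C6, and that bridge is the lactone: C5 is its carbonyl carbon and O2 is its ring oxygen. The ring has two double bonds, C10-C4 and C7-C3. C4 carries the methyl ester group, C3 carries the difluoromethyl group, and C6 stands between those two carbons. On the right side the same six carbons make a benzene ring that still carries both groups, and the bridge has left as carbon dioxide. Two bonds break, C11-C5 and C6-O2, and no new bond joins separate pieces.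

The forecaster judged C6-O2 the weaker and more polar of the two bonds. It reasoned that positive character building at C6 would be stabilized by the neighbouring double bond and the ring on its way to benzene. The forecaster expected C6-O2 to be stretched well beyond a normal single bond at the transition state. The forecaster thought C11-C5 the stronger bond and expected it to stretch a little less. The forecaster thought the ester group on C4 should raise the barrier slightly. It judged the difluoromethyl group on C3 to be close to neutral. The forecaster argued that the new benzene ring and the small linear molecule should drive the step almost entirely. Because the products should lie far below the reactant, the forecaster expected the transition state to come early.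

Now to the optimised structures, beginning with the carbon-carbon bond that ties the carbonyl carbon to the ring. Here the calculation has C11-C5 measuring 1.56 Å at the reactant end of the path and C11-C5 measuring 1.79 Å at the transition state. The forecast of 2.20 Å for C11-C5 came out 0.41 Å too long.

Next comes the carbon-oxygen bond of the bridge, with C6-O2 measuring 1.46 Å at the reactant end of the path and C6-O2 measuring 1.90 Å at the transition state. The forecast of 2.15 Å for C6-O2 came out 0.25 Å too long.

A chemist deciding whether to heat this compound wants the height of the climb. Energies are given in electronic energy at ωB97M-V/def2-TZVP//B3LYP-D3(BJ)/def2-SVP in the gas phase, unless something else is named, and a barrier is counted from the reactant at its lowest located minimum. For this step the computed result is a barrier of 19.4 kcal/mol in electronic energy above the reactant at its lowest located minimum at ωB97M-V/def2-TZVP//B3LYP-D3(BJ)/def2-SVP in the gas phase. The blind forecast of 28.0 kcal/mol for the barrier in electronic energy above the reactant at its lowest located minimum at ωB97M-V/def2-TZVP//B3LYP-D3(BJ)/def2-SVP in the gas phase came out 8.6 kcal/mol too high.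

At the far end of the step stands a reaction energy of -44.0 kcal/mol in electronic energy between the separate, relaxed molecules of the two sides at ωB97M-V/def2-TZVP//B3LYP-D3(BJ)/def2-SVP in the gas phase. Between the two ends, the path has a single stage.

What does the saddle point look like? Charges are IAO charges and bond orders are Wiberg bond orders in the IAO basis, at B3LYP-D3(BJ)/def2-SVP. Start with the two bonds that break: the bond order of C11-C5 at the transition state, 0.61, is larger than that of C6-O2, 0.47. Then come the two bonds drawn double in the ring, with a C10-C4 bond order of 1.61 at the transition state and a C7-C3 bond order of 1.67. The ring bonds drawn single at C11 show a C11-C10 bond order of 1.13 and a C11-C7 bond order of 1.11. Those at C6 show a C4-C6 bond order of 1.14 and a C6-C3 bond order of 1.14. Inside the leaving bridge the optimised structure has an O2-C5 bond order of 1.41. The bridge oxygen appears as O2 with a charge of -0.33 e at the reactant end of the path and O2 with a charge of -0.39 e at the transition state.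

That leaves the position of the saddle point along the path. C11-C5 has made 32% of its change in bond order. C6-O2 has made 48% of its change in bond order. On average the two breaking bonds stand at 40% of their change in bond order. The blind forecast that the transition state would be early holds: the saddle point is early.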